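Which groups sit on or next to the reacting atoms? The step is drawn as `CN(C)[C@@H]1C[C@@:1]2(C)[N:4]=[N:7][C@@H:5]1[N:3]=[N:8]2>>CN(C)[C@@H]1C[C:1](C)=[N:4][N:7]=[CH:5]1.[N:3]#[N:8]`. C1 carries a methyl group and C5 a hydrogen. The ring carbon next to C5 bears a dimethylamino group, and the ring carbon next to C1 is a methylene.

The step drawn here, read from left to right, is a retro-Diels-Alder loss of dinitrogen from the bridged adduct of an azine and an alkene or allene.

What is the molecule on the left? In `CN(C)[C@@H]1C[C@:1]2(C)[N:8]=[N:3][C@H:5]1[N:7]=[N:4]2`, C1 and C5 are the two bridgeheads of a bicyclic skeleton, and three bridges of two atoms each join them. One bridge holds N4 and N7, joined by a double bond. A second holds N8 and N3, also joined by a double bond, with N8 on C1 and N3 on C5. The third holds the two ring carbons named above.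

What stands on the right? There are two molecules. One is `C[C:1]1=[N:4][N:7]=[CH:5][C@H](N(C)C)C1`, a single six-membered ring of C1, N4, N7, C5 and those two carbons. The other is `[N:3]#[N:8]`, dinitrogen, made of N3 and N8.

Which bonds are gone? C1-N8 breaks and N3-C5 breaks, one at each bridgehead, both in the same bridge. No two atoms that stand apart on the left are joined on the right.

What becomes of the bonds between the atoms that stay joined? N8-N3 rises to a triple bond. C1-N4 rises to a double bond, and C5-N7 rises to a double bond. N7-N4 drops to a single bond.

Both reaction energies are taken between the separate, relaxed molecules of the two sides, the reactant side's energy being taken off the product side's; everything here is at B3LYP-D3(BJ)/def2-SVP in the gas phase, the geometries and harmonic frequencies too; throughout this class one molecule becomes two. This step's reaction energy: -31.9 kcal/mol in electronic energy, -36.0 kcal/mol with zero-point energy; the correction is -4.1 kcal/mol. The correction is a change in zero-point energy, the energy that every vibration keeps even at absolute zero: one molecule ends as two, so some vibrations have turned into free motion, and the product side holds less zero-point energy. For the 8,144 computed steps of whatever class in which one molecule becomes two, the largest with 24 non-hydrogen atoms, the middle one of the corrections is -3.8 kcal/mol; four in five stay between -5.0 kcal/mol and -2.4 kcal/mol; for any such step of a class not counted here: take 3.8 kcal/mol off its electronic reaction energy; margin 1.4 kcal/mol. In this one class 538 steps are counted: median correction -4.1 kcal/mol, four fifths of them between -4.4 kcal/mol and -3.8 kcal/mol; the step told here stands inside that range. The reaction energy with zero-point energy of a further step of this class is estimated by its electronic reaction energy less 4.1 kcal/mol, the margin being 0.3 kcal/mol, as far as that range reaches from the median; what the margin covers is the correction's spread, not the error of a reaction energy. Here the rule by the count of molecules yields -35.7 kcal/mol and the calculation -36.0 kcal/mol: a gap of 0.3 kcal/mol, inside that rule's margin of 1.4 kcal/mol. With the class's median, -31.9 kcal/mol less 4.1 kcal/mol, the estimate for this step, -36.0 kcal/mol, meets the computed value to the tenth; here the class's rule comes nearer.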